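`[H]/N=[CH:3]/[NH:4]/[C:8](N)=[C:6](\C)N`

Two bonds have to change partners in this step: C6-C3 forms and N4-C3 breaks. In the reactant `[H]/N=[CH:3]/[NH:4]/[C:8](N)=[C:6](\C)N`, the carbon C3 of the formimidoyl group is attached to the nitrogen N4, which in turn is attached to C8; C8 is doubly bonded to C6, the carbon that bears the methyl group and an amino group. In the product `[H]/N=[CH:3]/[C@:6](C)(N)/[C:8](N)=[N:4]/[H]`, C3 stands on C6, which has become a carbon with four single bonds. In the drawn structures N4-C8 rises to a double bond and C8-C6 drops to a single bond. The formimidoyl group thus moves from nitrogen to carbon across the atom C8, and no other atom of the molecule takes part in the drawn change. At the saddle point the reacting atoms C3, N4, C8 and C6 form a ring of four atoms.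

The saddle point and the minima on both sides of it were optimised at B3LYP-D3(BJ)/def2-SVP; every other level enters as a single point on those geometries. What this case can show is limited to three levels and one saddle point. Two questions are open. How high is the barrier for this migration at each of the levels? And by how much does the number differ when the level is exchanged while the geometries are kept?

A convention is needed for the energies: barriers are counted from the minimum at the reactant end of the path; unless something else is named they are given in electronic energy, in the gas phase, at B3LYP-D3(BJ)/def2-SVP. For the barrier itself, on the geometries optimised at B3LYP-D3(BJ)/def2-SVP, the saddle point's and those of the minima on both sides, the barrier in electronic energy above the minimum at the reactant end of the path in the gas phase comes to 53.6 kcal/mol at B3LYP-D3(BJ)/def2-SVP, 53.8 kcal/mol at B3LYP/def2-SVP and 55.8 kcal/mol at M06-2X/def2-TZVP.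

The reaction energies are a separate matter. The geometry's own level yields a -5.7 kcal/mol reaction energy in electronic energy between the minima at the two ends of the path at B3LYP-D3(BJ)/def2-SVP in the gas phase. The single points with the same basis set give a -4.8 kcal/mol reaction energy in electronic energy between the minima at the two ends of the path at B3LYP/def2-SVP//B3LYP-D3(BJ)/def2-SVP in the gas phase. The third level returns a -6.0 kcal/mol reaction energy in electronic energy between the minima at the two ends of the path at M06-2X/def2-TZVP//B3LYP-D3(BJ)/def2-SVP in the gas phase.

There remain the shifts of the barrier against the geometry's own level, taken in the same order of levels. For the first of the single-point levels, in electronic energy in the gas phase, the change from B3LYP-D3(BJ)/def2-SVP to B3LYP/def2-SVP//B3LYP-D3(BJ)/def2-SVP moves the barrier, counted from the minimum at the reactant end of the path, by 0.2 kcal/mol, which counts as about the same. For the other, in electronic energy in the gas phase, the change from B3LYP-D3(BJ)/def2-SVP to M06-2X/def2-TZVP//B3LYP-D3(BJ)/def2-SVP raises the barrier, counted from the minimum at the reactant end of the path, by 2.2 kcal/mol.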